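`FC(F)(F)c1ccc([N:8]=[N+:9]=[N-:7])cc1.COC[C:1]#[CH:4]>>COC[c:1]1[n:7][n:9][n:8](-c2ccc(C(F)(F)F)cc2)[cH:4]1`

`C[Si](C)(C)[N:8]=[N+:9]=[N-:7].COC[C:1]#[CH:4]>>COC[c:1]1[n:7][n:9][n:8]([Si](C)(C)C)[cH:4]1`

The pair shown is made of two reactions of a single class: from left to right as drawn, a 1,3-dipolar cycloaddition of an azide to an alkyne each time.

One change separates the two structures: the group on N8, a 4-(trifluoromethyl)phenyl ring in the 4-(trifluoromethyl)phenyl member and a silicon carrying three methyl groups in the trimethylsilyl member.

Left-hand side, both members: two molecules. One is an azide, the chain N8, N9, N7, with the varied group on N8, a formal plus charge on N9 and a formal minus charge on the end atom N7. The other is the same alkyne in each member, C1 triple-bonded to C4, with a hydrogen on C4 and a methoxymethyl group on C1.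

Right-hand side, both members: one molecule, with a five-membered ring of C1, N7, N9, N8 and C4, so three nitrogens and two carbons. The ring has two bonds that the left-hand side lacks: N8-C4 and N7-C1. No bond between the labelled atoms is gone. C4-C1 and N9-N7 are now ring bonds, and the formal charges on N9 and N7 are gone.

Where the varied group sits: in the 4-(trifluoromethyl)phenyl member a ring carbon is bonded directly to N8 on both sides, with the trifluoromethyl group para to that carbon, further off. In the trimethylsilyl member silicon is bonded directly to N8 on both sides. On the right-hand side N8 is a ring atom between N9 and C4.

One definition serves both members: right-hand side less left-hand side, taken between the separate, relaxed molecules of the two sides; structures are not part of the comparison: reactants and products are those optimised at B3LYP-D3(BJ)/def2-SVP for both levels; neither the kind of energy nor the medium changes: each number is an electronic reaction energy in the gas phase; lower means more negative or less positive, and a lower member is named only where the two differ by more than 1.0 kcal/mol.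

At M06-2X/def2-TZVP the 4-(trifluoromethyl)phenyl member shows a reaction energy of -68.8 kcal/mol, the trimethylsilyl member one of -65.2 kcal/mol; the two differ by 3.6 kcal/mol, with the 4-(trifluoromethyl)phenyl member the lower.

The 4-(trifluoromethyl)phenyl member's reaction energy at ωB97M-V/def2-TZVP amounts to -72.4 kcal/mol, the trimethylsilyl member's to -68.9 kcal/mol: a difference of 3.5 kcal/mol, and the 4-(trifluoromethyl)phenyl member lies lower.

Subtracting the 4-(trifluoromethyl)phenyl member's reaction energy from the trimethylsilyl member's gives the energy of a formal exchange: the trimethylsilyl member's reaction forwards, the 4-(trifluoromethyl)phenyl member's backwards.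

The 4-(trifluoromethyl)phenyl member's reaction energy shifts by -3.6 kcal/mol between M06-2X/def2-TZVP and ωB97M-V/def2-TZVP; the trimethylsilyl member's shifts by -3.7 kcal/mol; the difference between the two changes by 0.1 kcal/mol, from +3.6 kcal/mol to +3.5 kcal/mol.

In this class, where 420 pairs of 327 reactions are counted, this change of level shifts a reaction energy by 3.4 kcal/mol and the difference within a pair by 0.2 kcal/mol, median sizes; in eight pairs out of ten the difference changes by at most 0.4 kcal/mol; of 291 pairs with a lower member at M06-2X/def2-TZVP, that member is still the lower at ωB97M-V/def2-TZVP in 268, the other one in none, and the call is too close in 23; this pair was itself counted.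

For one more pair from the class, no correction is applied: the difference at M06-2X/def2-TZVP is taken over at ωB97M-V/def2-TZVP, and eight times out of ten that misses by 0.4 kcal/mol or less; the ranking is kept in 268 of 291 ranked pairs; one reaction energy alone shifts by 3.4 kcal/mol in the median, at least double the 0.2 kcal/mol of a difference; what is measured is the change of level, not the error of either level.

This pair: a change of 0.1 kcal/mol in the difference, within the 0.4 kcal/mol that covers eight pairs in ten; and the 4-(trifluoromethyl)phenyl member keeps the lower reaction energy from M06-2X/def2-TZVP to ωB97M-V/def2-TZVP.

How often such an estimate holds was counted on some computed cases of the class; for further cases it may hold less often.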